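`C[N:7]=[N+:5]=[N-:2].C[C:8](C)=[CH:9]Oc1ccccc1`

Trust nothing until the ring has been counted. Five atoms make it up: N7, N5 and N2 from one molecule, C8 and C9 from the other. The reaction as drawn is `C[N:7]=[N+:5]=[N-:2].C[C:8](C)=[CH:9]Oc1ccccc1>>C[N:7]1[N:5]=[N:2][C@@H:9](Oc2ccccc2)[C:8]1(C)C`. As drawn, from left to right, this step is a 1,3-dipolar cycloaddition of an azide to an alkene.

Now read the labels, one at a time. N7 carries the methyl group of the azide and is joined to N5, which bears the formal positive charge; N2 stands at the open end of that chain, with the formal negative charge. In the alkene, C8 carries two methyl groups, and C9 carries one hydrogen and the phenoxy oxygen. A double bond joins C8 and C9. Two bonds form, N7-C8 and N2-C9, so the methyl-bearing nitrogen ends up on the carbon with the two methyl groups and the terminal nitrogen on the carbon with the phenoxy group. Check that against the product: in `C[N:7]1[N:5]=[N:2][C@@H:9](Oc2ccccc2)[C:8]1(C)C` N7 is bonded to its methyl group, to N5 and to C8, while C9 holds N2, C8, the phenoxy oxygen and one hydrogen. N7-N5 drops to a single bond, and so does C8-C9. N5-N2 is drawn double on both sides.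

The drawings stop there; the height of the climb and its place on the path have to come from the calculation. Terms need fixing: what follows is electronic energy at B3LYP-D3(BJ)/def2-SVP in the gas phase, with each barrier counted from the complex of the two partners, wherever nothing else is named. Bond orders are Wiberg bond orders in the IAO basis. Along the path the bonds change in one stage.

Where does the transition state lie? The transition state comes at 40% of the stretch of the path in which the bonds change. Is that position early or late? Early or late is judged here by the bond orders: on average the two forming bonds have come 33% of their way at the transition state (early under 40%, late over 60%), which makes it early; the place on the way, in per cent of the stretch, is a second measure.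

How high does that saddle point stand? The calculation gives a barrier that comes to 23.9 kcal/mol in electronic energy above the complex of the two partners at B3LYP-D3(BJ)/def2-SVP in the gas phase. Does a second level return that same height? Beside it stands a barrier that comes to 28.7 kcal/mol in electronic energy above the complex of the two partners at ωB97M-V/def2-TZVP//B3LYP-D3(BJ)/def2-SVP in the gas phase.

What do N7-C8 and N2-C9 show next? At 50% of the stretch of the path in which the bonds change, the electronic energy at B3LYP-D3(BJ)/def2-SVP in the gas phase is 22.8 kcal/mol above the complex of the two partners, with N7-C8 at 2.09 Å (bond order 0.41), N2-C9 at 2.05 Å (0.47). How do the bonds at C8 and C9 stand further on? At 97% of that stretch the energy is -9.9 kcal/mol, with N7-C8 at 1.63 Å (bond order 0.85), N2-C9 at 1.57 Å (0.92).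

Take care: the point at 97% of that stretch is not the path's end: its energy stands 10.5 kcal/mol above the minimum at the product end of the path. The step has a reaction energy of -20.4 kcal/mol in electronic energy between the minima at the two ends of the path at B3LYP-D3(BJ)/def2-SVP in the gas phase.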